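`C[c:7]1[n:6][n:1](-c2cccc(-c3ccco3)c2)[c:3](=O)[o:9]1>>C[C:7]#[N+:6][N-:1]c1cccc(-c2ccco2)c1.O=[C:3]=[O:9]`

`CC(=O)Oc1cccc(-[n:1]2[n:6][c:7](C)[o:9][c:3]2=O)c1>>CC(=O)Oc1cccc([N-:1][N+:6]#[C:7]C)c1.O=[C:3]=[O:9]`

The pair shown is made of two reactions of a single class: from left to right as drawn, a loss of carbon dioxide from a 1,3,4-oxadiazol-2(3H)-one to a nitrile imine each time.

The 2-furyl member and the acetoxy member share one five-membered ring on the left-hand side, and each left-hand side is a single molecule. In that ring N1 is joined to C3 and N6, C7 to N6 and O9, and C3 to O9; C3 carries a carbonyl oxygen outside the ring, C7 a methyl group, and N1 a benzene ring. The right-hand side of each member holds two molecules: carbon dioxide, made up of C3, O9 and the carbonyl oxygen, and an open chain in which the methyl carbon is joined to C7, C7 to N6, N6 to N1, and N1 to the benzene ring. Two bonds break, C7-O9 and N1-C3. C3-O9 rises to a double bond, and C7-N6, a double bond on the left-hand side, is a triple bond on the right-hand side. There N6 bears a formal positive charge and N1 a formal negative charge. The one changed group stands on the benzene ring: a 2-furyl group in the 2-furyl member, and in the acetoxy member an acetoxy group, bonded through its ester oxygen. On both sides of each member, that group is meta to the benzene carbon bonded to N1. It lies off the atoms whose bonds change and off their neighbours, with its point of attachment four bonds from N1.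

Right-hand side less left-hand side, taken between the separate, relaxed molecules of the two sides: that is either member's reaction energy; the level B3LYP-D3(BJ)/def2-SVP and the gas phase are common to the four reaction energies; reactants and products keep the structures optimised at B3LYP-D3(BJ)/def2-SVP, where their harmonic frequencies are computed as well; a difference of 1.0 kcal/mol or less is too close to call; above that, the lower reaction energy is the more negative or less positive one; each free energy is that of ideal gases at 1 atm and 298.15 K; two product molecules have more free motion than the one reactant had, and only the free energy counts that gain of entropy.

For the reaction energy in electronic energy the calculation returns 44.8 kcal/mol for the 2-furyl member and 43.5 kcal/mol for the acetoxy member; the difference comes to 1.3 kcal/mol, and the lower value belongs to the acetoxy member.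

In free energy the reaction energy of the 2-furyl member is 28.2 kcal/mol and that of the acetoxy member 27.5 kcal/mol; with a difference of 0.7 kcal/mol no lower member is named.

Run the acetoxy member's reaction forwards and the 2-furyl member's backwards, on paper: the energy of that exchange is the acetoxy member's reaction energy less the 2-furyl member's.

The step from electronic energy to free energy changes the reaction energy of the 2-furyl member by -16.6 kcal/mol and that of the acetoxy member by -16.0 kcal/mol; with its sign, the difference is -1.3 kcal/mol before and -0.7 kcal/mol after the change, 0.6 kcal/mol apart.

From 41 reactions of this class 86 pairs were formed and counted: signs aside, the median is 16.4 kcal/mol for a reaction energy's shift and 0.3 kcal/mol for a difference's change, and 0.7 kcal/mol bounds the change in eight pairs out of ten; a lower member is named in electronic energy in 49 pairs; in free energy that member stays lower in 44, gives way in none, and the call is too close in 5; this pair is part of that count.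

Given a further pair from this class, the difference in electronic energy is kept as the estimate in free energy, with 0.7 kcal/mol either way covering eight cases out of ten; in 44 of the 49 ranked pairs the lower member stays the same; for a single reaction energy the median shift is 16.4 kcal/mol, two times the difference's 0.3 kcal/mol or more; whether the harmonic treatment is right in itself, these counts do not say.

The rule, applied to this pair, misses by 0.6 kcal/mol, within the 0.7 kcal/mol allowed; the ranking that can be given in electronic energy, with the acetoxy member lower, is too close to call in free energy.

How often such an estimate holds was counted on some computed cases of the class; for further cases it may hold less often.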